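Drawn as `CC(=O)[N-:4]/[N+:7](C)=[N:5]/C(F)F.Cl[C:3]#[CH:9]>>CC(=O)[N:4]1[N:7](C)[N:5](C(F)F)[C:3](Cl)=[CH:9]1`, the azimine carries the acetyl group on N4, a methyl group on N7 and the difluoromethyl group on N5, while the alkyne carries chlorine on C3 and hydrogen on C9. N4 bears a formal negative charge and N7 a formal positive one. As drawn, from left to right, this step is a 1,3-dipolar cycloaddition of an azimine to an alkyne. Two bonds form, N5-C3 and N4-C9. N5-N7 drops to a single bond, and C3-C9 drops to a double bond. The product holds a ring of five atoms, three nitrogens and two carbons.

The forecaster reasoned that the acetyl group on N4 would pull electron density out of the anionic terminus and slow attack at the alkyne. The forecaster reasoned that the difluoromethyl group on N5 would also lower the nucleophilicity of the dipole. It expected the alkyne to be a modest acceptor. The forecaster assumed moderate distortion costs because the dipole looked bent toward the cyclic geometry already. For the energy of the whole step, the forecaster reasoned that two strong carbon-nitrogen bonds would be won at the expense of one alkyne pi bond and one weak nitrogen-nitrogen pi bond. It expected the loss of the dipole's charge separation to favour the product. Two weak nitrogen-nitrogen single bonds and three adjacent repelling lone pairs should offset this. It concluded that the step would be clearly exothermic.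

What follows is electronic energy at ωB97M-V/def2-TZVP on geometries from B3LYP-D3(BJ)/def2-SVP in the gas phase wherever nothing else is named, with each barrier counted from the separated molecules. For the climb to the saddle point, the calculation arrives at a barrier in electronic energy above the separated molecules at ωB97M-V/def2-TZVP//B3LYP-D3(BJ)/def2-SVP in the gas phase that comes to 14.2 kcal/mol. Concerning that climb, the blind forecast of 17.0 kcal/mol for the barrier in electronic energy above the separated molecules at ωB97M-V/def2-TZVP//B3LYP-D3(BJ)/def2-SVP in the gas phase lies 2.8 kcal/mol over the calculated value.

The two partners also form a complex, and the same saddle point then carries a barrier in electronic energy above the complex of the two partners at ωB97M-V/def2-TZVP//B3LYP-D3(BJ)/def2-SVP in the gas phase that comes to 20.2 kcal/mol. Counted from the complex of the two partners the barrier in electronic energy at B3LYP-D3(BJ)/def2-SVP in the gas phase is 8.7 kcal/mol higher than counted from the separated molecules. Keep basis-set superposition in mind: with a double-zeta basis, partners that sit close use each other's basis functions, so the complex and the saddle point both come out a few kcal/mol too low relative to the separated molecules.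

The next question is the level of theory. With the saddle point and the minima on both sides kept as optimised at B3LYP-D3(BJ)/def2-SVP, the barrier in electronic energy above the separated molecules in the gas phase comes to 8.2 kcal/mol at B3LYP-D3(BJ)/def2-SVP, 7.2 kcal/mol at B3LYP-D3(BJ)/6-31G(d), 13.2 kcal/mol at B3LYP-D3(BJ)/def2-TZVP, 16.8 kcal/mol at ωB97X-D/def2-TZVP and 14.2 kcal/mol at ωB97M-V/def2-TZVP. Two of these changes can be stated on their own. In electronic energy in the gas phase, the change from B3LYP-D3(BJ)/def2-SVP to B3LYP-D3(BJ)/def2-TZVP//B3LYP-D3(BJ)/def2-SVP raises the barrier, counted from the separated molecules, by 5.0 kcal/mol. In electronic energy in the gas phase, the change from B3LYP-D3(BJ)/def2-SVP to ωB97X-D/def2-TZVP//B3LYP-D3(BJ)/def2-SVP raises the barrier, counted from the separated molecules, by 8.6 kcal/mol.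

Solvent models come last. Going from the gas phase to a conductor-like polarizable continuum model of acetonitrile at B3LYP-D3(BJ)/def2-SVP, in electronic energy, raises the barrier, counted from the separated molecules, by 2.3 kcal/mol, and going from the gas phase to the SMD (solvation model based on density) continuum model of acetonitrile at B3LYP-D3(BJ)/def2-SVP, in electronic energy, raises the barrier, counted from the separated molecules, by 1.1 kcal/mol. Going from the gas phase to a conductor-like polarizable continuum model of toluene at B3LYP-D3(BJ)/def2-SVP, in electronic energy, raises the barrier, counted from the separated molecules, by 1.3 kcal/mol, and going from the gas phase to the SMD (solvation model based on density) continuum model of toluene at B3LYP-D3(BJ)/def2-SVP, in electronic energy, moves the barrier, counted from the separated molecules, by 0.0 kcal/mol, which counts as about the same.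

The path ends with a reaction energy of -64.2 kcal/mol in electronic energy between the minima at the two ends of the path at ωB97M-V/def2-TZVP//B3LYP-D3(BJ)/def2-SVP in the gas phase. The same path also carries a reaction energy of -62.3 kcal/mol in electronic energy between the minima at the two ends of the path at B3LYP-D3(BJ)/def2-SVP in the gas phase. The step also has a reaction energy of -70.1 kcal/mol in electronic energy between the separate, relaxed molecules of the two sides at ωB97M-V/def2-TZVP//B3LYP-D3(BJ)/def2-SVP in the gas phase. The blind forecast of -48.0 kcal/mol for the reaction energy in electronic energy between the separate, relaxed molecules of the two sides at ωB97M-V/def2-TZVP//B3LYP-D3(BJ)/def2-SVP in the gas phase lies 22.1 kcal/mol over the calculated value.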